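Here is today's step, so look at it closely: `C[C:2](C)=[C:3]=O.CC(C(C)C)=[C:6]=[O:4]>>C/C(C(C)C)=[C:6]1/[C:2](C)(C)[C:3](=O)[O:4]1`. What strikes you in these two molecules? The forecaster reasoned that the two methyl groups should make the terminal carbon C2 nucleophilic and that C2 should attack the electrophilic central carbon C6. And the oxygen? The in-plane lone pair of O4 was thought to close onto C3 only later. So the forecaster expected C2-C6 to be much further along than C3-O4 at the transition state. It reasoned that C2-C6 should stand partly made and that C3-O4 should remain a long contact with little engagement. What would the alkyl groups do? The forecaster expected the two methyl groups on C2 and the methyl and isopropyl groups next to C6 to push those two carbons a little further apart. How high should the climb be? The forecaster argued that the closed ring and the quaternary centre at C2 should eat part of the gain in bonding, and that this should show in the height of the barrier. Where on the path should the saddle point stand? The forecaster concluded that it should stand midway, since one bond would be along, the other would hardly have begun and the ring would still be open.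

Now go back to the drawing. The step drawn here, read from left to right, is a [2+2] cycloaddition of two ketenes to a 4-alkylidene beta-lactone (the diketene type). Partner A is `C[C:2](C)=[C:3]=O`, which bears C2 and C3, and partner B is `CC(=[C:6]=[O:4])C(C)C`, which bears O4 and C6. The drawn product has a four-membered ring. Going round it, you meet C6, C2, C3 and O4. C2-C6 is the new carbon-carbon bond, and C3-O4 is the new carbon-oxygen bond. C2 carries both methyl groups, C3 keeps its carbonyl oxygen, and C6 holds the exocyclic double bond to the carbon with the methyl and isopropyl groups.

So what does the saddle point look like? Start with the carbon-carbon contact. The optimised structure has C2-C6 at 1.90 Å at the transition state. The forecast of 1.95 Å for C2-C6 was 0.05 Å too long, which counts as a hit. At the other end of the path comes C2-C6 at 1.52 Å at the product end of the path.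

And the carbon-oxygen contact? The same saddle point shows C3-O4 at 2.28 Å at the transition state. The forecast of 2.45 Å for C3-O4 was 0.17 Å too long. The product has C3-O4 at 1.38 Å at the product end of the path.

Where does the charge go on the way up? The charges are IAO charges and the bond orders are of Wiberg's kind, in the IAO basis, at B3LYP-D3(BJ)/def2-SVP. In partner A you find C2 with a charge of -0.18 e at the reactant end of the path and then C2 with a charge of -0.08 e at the transition state. In partner B you find O4 with a charge of -0.30 e at the reactant end of the path and then O4 with a charge of -0.51 e at the transition state. For the partners as wholes, partner A has given up 0.36 e of charge at the transition state, and partner B has taken up 0.36 e of charge at the transition state.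

Now for the energies. Barriers are counted from the separated molecules; unless something else is named they are given in electronic energy, in the gas phase, at ωB97M-V/def2-TZVP//B3LYP-D3(BJ)/def2-SVP. What does it cost to bend each partner into shape? The electronic distortion energy of partner B at B3LYP-D3(BJ)/def2-SVP in the gas phase, 26.2 kcal/mol, is larger than that of partner A, 13.5 kcal/mol. Once bent, the two meet with an electronic interaction energy of -17.5 kcal/mol between the two distorted partners at the transition state at B3LYP-D3(BJ)/def2-SVP in the gas phase. For the step as a whole, the calculation gives a -36.8 kcal/mol reaction energy in electronic energy between the separate, relaxed molecules of the two sides at ωB97M-V/def2-TZVP//B3LYP-D3(BJ)/def2-SVP in the gas phase.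

And how high is the barrier? With the saddle point and the minima on both sides kept as optimised at B3LYP-D3(BJ)/def2-SVP, the barrier in electronic energy above the separated molecules in the gas phase comes to 22.1 kcal/mol at B3LYP-D3(BJ)/def2-SVP, 28.8 kcal/mol at B3LYP/6-31G(d), 23.8 kcal/mol at M06-2X/6-311+G(d,p), 25.1 kcal/mol at ωB97X-D/def2-TZVP and 23.2 kcal/mol at ωB97M-V/def2-TZVP. The blind forecast of 29.0 kcal/mol for the barrier in electronic energy above the separated molecules at ωB97M-V/def2-TZVP//B3LYP-D3(BJ)/def2-SVP in the gas phase was 5.8 kcal/mol too high.

That leaves one question: how far has each bond come at the saddle point? The bond order of C3-O4 at the transition state, 0.14, is smaller than that of C2-C6, 0.49. The two bonds present from the start show a bond order of 1.27 for C2-C3 at the transition state and a bond order of 1.49 for C6-O4. The path runs in one stage. C2-C6 has made 50% of its change in bond order at the transition state, and C3-O4 has made 14% of its change in bond order. On average the two forming bonds stand at 32% of their change in bond order. The blind forecast that the transition state would be central does not hold: this is an early transition state.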